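Come with me to the reactant end of the path, where the ring is whole and every bond stands as drawn. Here is the reaction: `O=[S@:4]1[O:3][CH2:7][CH:6]=[CH:2][C@@H:1]1c1cccc(Cl)c1>>O=[S:4]=[O:3].Clc1cccc(/[CH:1]=[CH:2]\[CH:6]=[CH2:7])c1`. As drawn, from left to right, this step is a retro-hetero-Diels-Alder loss of sulfur dioxide from a sultine to a diene.

Take the left-hand structure atom by atom, and you will see what has to go. Start at sulfur: S4 carries an oxygen outside the ring and has two ring neighbours, O3 and C1. C1 holds one hydrogen and the chlorophenyl group, whose chlorine stands meta to that link. From C1 you walk on to C2, and C2-C6 is the double bond of the ring. C6 is joined to C7, a methylene carbon. C7 is bonded to O3, and O3 is bonded to S4. Count C1, C2, C6, C7, O3 and S4, and you have a ring of six atoms.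

Now turn to the right-hand side. Sulfur dioxide holds S4 and O3, and the diene holds C1, C2, C6 and C7 as an open chain, with the aryl group on C1. Two bonds break, C1-S4 and C7-O3. As drawn, C2-C6 drops to a single bond, while C1-C2, C6-C7 and O3-S4 each rise to a double bond.

You need two conventions for what comes next. Unless something else is named, an energy here is an electronic energy at B3LYP-D3(BJ)/def2-SVP in the gas phase, and a barrier is counted from the minimum at the reactant end of the path. Bond orders are Wiberg bond orders in the IAO basis.

How long are C1-S4 and C7-O3 on the way up? In the calculation, at 25% of the stretch of the path in which the bonds change the electronic energy at B3LYP-D3(BJ)/def2-SVP in the gas phase is 9.7 kcal/mol above the minimum at the reactant end of the path, with C1-S4 at 2.16 Å (bond order 0.61), C7-O3 at 1.47 Å (0.89).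

Where does the transition state lie? The transition state lies at 53% of the stretch of the path in which the bonds change. There the reacting atoms form a ring of six atoms, and its shape is endo.

How high does it stand? The computed path has a barrier in electronic energy above the minimum at the reactant end of the path at B3LYP-D3(BJ)/def2-SVP in the gas phase that comes to 22.6 kcal/mol. Right beside it stands a barrier in electronic energy above the minimum at the reactant end of the path at ωB97M-V/def2-TZVP//B3LYP-D3(BJ)/def2-SVP in the gas phase that comes to 28.7 kcal/mol.

How far have the breaking bonds changed there? The two breaking bonds have made 57% of their change in bond order at the transition state, on average: by that measure (under 40% early, over 60% late) it is central; where it lies on the way, in per cent of the stretch, is another measure. Along the path the bonds change in one stage.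

Now look again at C1-S4 and C7-O3, this time on the product side of the transition state. Next, at 76% of the stretch of the path in which the bonds change the electronic energy at B3LYP-D3(BJ)/def2-SVP in the gas phase is 17.7 kcal/mol above the minimum at the reactant end of the path, with C1-S4 at 2.58 Å (bond order 0.15), C7-O3 at 2.28 Å (0.14).

The point at 76% of that stretch is not the path's end: its energy stands 8.1 kcal/mol above the minimum at the product end of the path. Overall the calculation gives a reaction energy of 9.6 kcal/mol in electronic energy between the minima at the two ends of the path at B3LYP-D3(BJ)/def2-SVP in the gas phase.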